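Let me look at what is drawn. The azide is `N#CC[N:3]=[N+:4]=[N-:1]`. N3 carries the cyanomethyl group, N4 sits in the middle, and N1 is the terminal nitrogen with no substituent. The alkene is `C[C:6](Oc1ccccc1)=[CH2:5]`. C6 carries a methyl group and a phenoxy group, with the oxygen attached directly to that carbon. C5 is a plain methylene end. So each molecule has one substituted end and one open end. Two ends meet two ends, so I count exactly two ways to join them.

First way: C6 goes to N3 and C5 goes to N1. I write it out: `N#CC[N:3]=[N+:4]=[N-:1].C[C:6](Oc1ccccc1)=[CH2:5]>>C[C@@:6]1(Oc2ccccc2)[N:3](CC#N)[N:4]=[N:1][CH2:5]1`. N3-C6 forms and N1-C5 forms. I call this the substituted carbon at substituted nitrogen path.

Second way: I swap the ends: `N#CC[N:3]=[N+:4]=[N-:1].C[C:6](Oc1ccccc1)=[CH2:5]>>C[C@@:6]1(Oc2ccccc2)[N:1]=[N:4][N:3](CC#N)[CH2:5]1`. Here N3-C5 forms and N1-C6 forms. This is the substituted carbon at terminal nitrogen path.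

Either way, two bonds form and the product holds a ring of five atoms: C5, C6 and all three nitrogens. Either way, N3-N4 drops to a single bond, and so does the double bond between C5 and C6.

What would the structures alone suggest? The forecaster reasoned that the phenoxy group would make C5 the strongly nucleophilic end. It reasoned that the cyanomethyl group would make the azide an electron-poor dipole. The forecaster expected that C5 would give electron density to N1. It thought that positive character would then build on C6 and that the phenoxy oxygen would stabilise it. Negative character should settle on N3 with help from the cyanomethyl group. The swapped arrangement would leave the positive charge without oxygen help at the right moment. The forecaster judged that electronic effects would decide the matter. The forecaster expected that the substituted carbon at substituted nitrogen path would have the lower barrier. It also guessed a size for the gap between the two barriers.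

I fix the ground for every energy: unless something else is named, barriers are counted from the separated molecules and given in electronic energy, in the gas phase, at ωB97M-V/def2-TZVP//B3LYP-D3(BJ)/def2-SVP.

The blind forecast that the substituted carbon at substituted nitrogen path would have the lower barrier holds: the barrier in electronic energy above the separated molecules at ωB97M-V/def2-TZVP//B3LYP-D3(BJ)/def2-SVP in the gas phase on the substituted carbon at terminal nitrogen path, 22.7 kcal/mol, is higher than that on the substituted carbon at substituted nitrogen path, 17.9 kcal/mol.

On the size, the blind forecast of 3.0 kcal/mol for the gap by which the substituted carbon at substituted nitrogen path would lie below the other, both barriers taken in electronic energy above the separated molecules at ωB97M-V/def2-TZVP//B3LYP-D3(BJ)/def2-SVP in the gas phase, came out 1.8 kcal/mol too small, which counts as a hit.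

In the calculation, the substituted carbon at substituted nitrogen path is favoured over the substituted carbon at terminal nitrogen path, of the paths computed. The barrier in electronic energy above the separated molecules at ωB97M-V/def2-TZVP//B3LYP-D3(BJ)/def2-SVP in the gas phase of the substituted carbon at substituted nitrogen path lies 4.8 kcal/mol below that of the substituted carbon at terminal nitrogen path.

One more pair of barriers belongs here. The barrier in electronic energy above the separated molecules at B3LYP-D3(BJ)/def2-SVP in the gas phase on the substituted carbon at terminal nitrogen path, 14.6 kcal/mol, is higher than that on the substituted carbon at substituted nitrogen path, 10.5 kcal/mol.

Now the products. The reaction energy in electronic energy between the separate, relaxed molecules of the two sides at ωB97M-V/def2-TZVP//B3LYP-D3(BJ)/def2-SVP in the gas phase on the substituted carbon at terminal nitrogen path, -32.7 kcal/mol, and that on the substituted carbon at substituted nitrogen path, -32.7 kcal/mol, are about the same.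

Next I go inside the two transition states. Each has a ring of five reacting atoms. Bond orders are Wiberg bond orders in the IAO basis and charges are IAO charges, at B3LYP-D3(BJ)/def2-SVP.

I take the bonds one path at a time. N3-C6 stands at 22% of its change in bond order at the transition state of the substituted carbon at substituted nitrogen path, and N1-C5 stands at 46% of its change in bond order. At the transition state of the substituted carbon at substituted nitrogen path, N1-C5 is further along than N3-C6.

Across the fork, N3-C5 stands at 35% of its change in bond order at the transition state of the substituted carbon at terminal nitrogen path, and N1-C6 stands at 35% of its change in bond order.

Now the position along the path. The transition state is early in both paths.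

I turn to the charges on the reacting atoms. I note 0.28 e on C6 at the transition state of the substituted carbon at substituted nitrogen path, -0.34 e on C5 and -0.16 e on N1. Then I note 0.22 e on C6 at the transition state of the substituted carbon at terminal nitrogen path, -0.29 e on C5 and -0.18 e on N1.

For N3 itself, the charge on N3 at the transition state of the substituted carbon at terminal nitrogen path, -0.21 e, is more positive than that at the transition state of the substituted carbon at substituted nitrogen path, -0.29 e.

Does the charge on N3 at the transition state go along with the barrier here?

In this pair the lower barrier in electronic energy above the separated molecules at ωB97M-V/def2-TZVP//B3LYP-D3(BJ)/def2-SVP in the gas phase goes with the more negative charge on N3 at the transition state.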